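A: Take the step as drawn: `c12ccccc1c(c(CC)o2)C(c1c(Br)cc(c([c:8]1)OC[CH:9]=[CH2:4])Br)=O>>c1c(c2OC[CH:9][CH2:4][c:8]2c(C(=O)c2c3ccccc3oc2CC)c1Br)Br`. In the reactant, C8 carries the radical. One neighbour of C8 on the benzene ring bears the ether oxygen of the allyl group, and the other bears the ketone group. Two bromine atoms sit elsewhere on that ring.

B: And the other reacting atoms?

A: C4 is the terminal methylene of the allyl group. C9 carries one hydrogen and joins the methylene group next to the ether oxygen.

B: Which bonds change?

A: C4-C8 forms, and C4-C9 becomes single. Nothing breaks as drawn. In the product, the radical sits on C9.

B: What kind of step is that?

A: The step is an attack of an aryl radical on an allyl group that makes a six-membered ring.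

B: Then the geometry is the open question. How long is the forming bond at the transition state, and how far has C4-C9 stretched there?

A: The computed structure shows C4-C8 at 2.34 Å at the saddle, with C4-C9 measuring 1.34 Å at the transition state. The reactant shows a C4-C9 separation of 1.32 Å at the reactant end.

B: And what do the same two bonds look like in the product?

A: Its structure has C4-C8 of length 1.51 Å at the path's end, with C4-C9 of length 1.48 Å at the path's end.

B: How high is the barrier to this closure?

A: On the energies, the measure is gas-phase free energy (low modes after Grimme, 1 atm and 298 K), from the minimum on the reactant side. Both energies and geometries are those of the neural network potential OrbMol v2. The ring closure has a barrier of 5.1 kcal/mol. A single initial conformer underlies the barrier.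

B: And where does the step finish?

A: The calculation puts it at a reaction energy of -38.8 kcal/mol from one end of the path to the other. The potential imitates ωB97M-V with def2-TZVPD.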